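Look at the groups around the reacting atoms in `FC(F)(F)/[CH:3]=[CH:7]/[O:4][CH2:9][C:6]#[CH:2]>>FC(F)(F)[C@H:3]([CH:2]=[C:6]=[CH2:9])[CH:7]=[O:4]`: C3 carries the trifluoromethyl group and one hydrogen, and a double bond joins it to C7, which carries one hydrogen and O4. Beyond O4 stands the methylene carbon C9, and C9 carries C6, which a triple bond joins to C2, the alkyne end with its hydrogen. The step drawn here, read from left to right, is a propargyl Claisen-type [3,3]-sigmatropic rearrangement to an allene.

What is the reactant, then? It is an enol ether with a propargyl group on its oxygen, and the atoms C3, C7, O4, C9, C6 and C2 make up an open chain, with the trifluoromethyl group on C3 as its one substituent other than hydrogen.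

Which bonds change? O4-C9 breaks, and C3-C2 forms between the two ends of that chain. Four further bonds change their order. C7-O4 rises to a double bond, and C3-C7 drops to a single bond. C9-C6 rises to a double bond, and C6-C2 drops to a double bond. And how are the reacting atoms arranged at the saddle point? They form a ring of six atoms.

What is new in `[CH2:9]=[C:6]=[CH:2][C@H:3]([CH:7]=[O:4])C(F)(F)F`? O4 is now the oxygen of an aldehyde at C7, and C2, C6 and C9 form an allene with a methylene end at C9. C3 now bears four different groups: its hydrogen, the trifluoromethyl group, the aldehyde carbon C7 and the allene carbon C2, which keeps its own hydrogen.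

Electronic energies in the gas phase, barriers from the reactant at its lowest located minimum; both levels on geometries from B3LYP-D3(BJ)/def2-SVP. -1.3 kcal/mol: by so much this step's barrier moves from M06-2X/def2-TZVP, 34.3 kcal/mol, to ωB97M-V/def2-TZVP, 33.0 kcal/mol. The class's own record, 112 steps computed alike: a median move of -1.2 kcal/mol, eight of ten from -1.8 kcal/mol to -0.9 kcal/mol: this step lies inside that span. For a next step of this class computed alike: add the class's median to the barrier at M06-2X/def2-TZVP and allow for 0.6 kcal/mol: so near the sum came to the barrier at ωB97M-V/def2-TZVP in eight of ten or more of these steps. Tried on this step: 33.1 kcal/mol expected, 33.0 kcal/mol found at ωB97M-V/def2-TZVP: off by 0.1 kcal/mol, inside the allowance.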